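A: Take this step: `Fc1ccccc1[C@H:9]1[CH2:5][CH:1]=[N:2]1>>Fc1ccccc1/[CH:9]=[N:2]/[CH:1]=[CH2:5]`. C5-C9 breaks, and it is the one bond lost outright. C5-C1 rises to a double bond, N2-C9 rises to a double bond, and C1-N2 drops to a single bond.

B: What is the ring on the left, atom by atom?

A: Four atoms: C9, C5, C1 and N2, with the double bond between C1 and N2. On the right the same four atoms form an open chain, running from C9 through N2 and C1 to C5. The benzene ring with its fluorine stands on C9 on both sides. As drawn, from left to right, this step is a four-electron ring opening of a 1-azetine.

B: Does the chain need a link that the ring lacks?

A: Each link of the chain is already there in the ring as drawn.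

B: Where were the structures found, and what is still open?

A: The saddle point and the minima on both sides were optimised at B3LYP-D3(BJ)/def2-SVP, and the three other levels are single points on those geometries. Two questions remain. How high is the saddle point? How far does that number differ from level to level?

B: Start with the height.

A: The level is B3LYP-D3(BJ)/def2-SVP in the gas phase and the energies are given in electronic energy, unless something else is named; a barrier is counted from the reactant at its lowest located minimum. The calculation gives the step a barrier of 26.7 kcal/mol in electronic energy above the reactant at its lowest located minimum at B3LYP-D3(BJ)/def2-SVP in the gas phase.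

B: And at B3LYP/def2-SVP, with the dispersion term taken off?

A: That single point gives a barrier of 26.4 kcal/mol in electronic energy above the reactant at its lowest located minimum at B3LYP/def2-SVP//B3LYP-D3(BJ)/def2-SVP in the gas phase.

B: At B3LYP-D3(BJ)/def2-TZVP?

A: There the step carries a barrier of 25.2 kcal/mol in electronic energy above the reactant at its lowest located minimum at B3LYP-D3(BJ)/def2-TZVP//B3LYP-D3(BJ)/def2-SVP in the gas phase.

B: And at M06-2X/6-31G(d), where functional and basis set both change?

A: That single point comes to a barrier of 31.5 kcal/mol in electronic energy above the reactant at its lowest located minimum at M06-2X/6-31G(d)//B3LYP-D3(BJ)/def2-SVP in the gas phase.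

B: Now the two ends of the step, ring and chain, in the same order of levels.

A: Between them stands a reaction energy of -14.6 kcal/mol in electronic energy between the separate, relaxed molecules of the two sides at B3LYP-D3(BJ)/def2-SVP in the gas phase. Next comes a reaction energy of -15.9 kcal/mol in electronic energy between the separate, relaxed molecules of the two sides at B3LYP/def2-SVP//B3LYP-D3(BJ)/def2-SVP in the gas phase. The third entry is a reaction energy of -15.6 kcal/mol in electronic energy between the separate, relaxed molecules of the two sides at B3LYP-D3(BJ)/def2-TZVP//B3LYP-D3(BJ)/def2-SVP in the gas phase. Last comes a reaction energy of -8.5 kcal/mol in electronic energy between the separate, relaxed molecules of the two sides at M06-2X/6-31G(d)//B3LYP-D3(BJ)/def2-SVP in the gas phase.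

B: Back to the barrier, set against the level of the geometry. What does the dispersion term do to it?

A: At B3LYP-D3(BJ)/def2-SVP, in electronic energy, the D3(BJ) dispersion term moves the barrier, counted from the reactant at its lowest located minimum, by 0.3 kcal/mol, which counts as about the same.

B: And the change of basis set?

A: In electronic energy in the gas phase, the change from B3LYP-D3(BJ)/def2-SVP to B3LYP-D3(BJ)/def2-TZVP//B3LYP-D3(BJ)/def2-SVP lowers the barrier, counted from the reactant at its lowest located minimum, by 1.5 kcal/mol.

B: And the remaining level?

A: In electronic energy in the gas phase, the change from B3LYP-D3(BJ)/def2-SVP to M06-2X/6-31G(d)//B3LYP-D3(BJ)/def2-SVP raises the barrier, counted from the reactant at its lowest located minimum, by 4.8 kcal/mol. Outside that comparison, for steps of this kind the more reliable ωB97M-V/def2-TZVP puts the reaction energy about 7 kcal/mol higher than B3LYP-D3(BJ)/def2-TZVP does, which would make it about -9 kcal/mol for this step. ωB97M-V/def2-TZVP also gives this step a barrier of 30.8 kcal/mol.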